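How does this sulfenic acid get onto this alkyne, and which bonds change on the way?

Let us take it slowly and begin with the drawing: `CC(C)OC[C:6]#[CH:3].C[S:8][OH:7]>>CC(C)OC/[CH:6]=[CH:3]/[S@@:8](C)=[O:7]`. On the alkyne, C3 is the terminal carbon and carries one hydrogen. Its neighbour C6 carries a methylene group, and that methylene leads through an ether oxygen to an isopropyl group. On the other partner, S8 carries a methyl group and is bonded to O7, and O7 carries H7. Now compare the two sides of the arrow. On the right, the former H7 sits on C6, S8 sits on C3, and the sulfur-oxygen link is drawn double. So the drawing asks for two new bonds, C3-S8 and C6-H7, while O7-H7 breaks and C6-C3 drops to a double bond. The step drawn here, read from left to right, is a syn addition of a sulfenic acid to an alkyne over five centres, giving the vinyl sulfoxide.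

Before we open the calculation, it helps to hear what a forecaster made of these structures alone. The forecaster reasoned that the atoms would pass through one cyclic transition state with no charged intermediate, so the path should run as a single smooth stage. It reasoned that in a shift between oxygen and carbon the hydrogen should leave the oxygen before it was properly bound to carbon, so O7-H7 should change ahead of C6-H7. The forecaster judged the addition strongly favourable in energy, but it concluded that the cyclic geometry would demand enough reorganization to give a central transition state. It thought that a cyclic route with a mobile hydrogen should be easy to climb.

Now we walk the path with the calculation. Energies are given in electronic energy at B3LYP-D3(BJ)/def2-SVP in the gas phase, unless something else is named, and a barrier is counted from the complex of the two partners. Bond orders are Wiberg bond orders in the IAO basis and charges are IAO charges. Watch C6-H7, C3-S8 and O7-H7: 26% into the stretch of the path in which the bonds change, the electronic energy at B3LYP-D3(BJ)/def2-SVP in the gas phase stands at 18.6 kcal/mol above the complex of the two partners; C6-H7 is 1.73 Å long (bond order 0.14), C3-S8 is 2.46 Å long (0.24), O7-H7 is 1.02 Å long (0.72).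

Where does the transition state lie? The transition state comes at 42% of the stretch of the path in which the bonds change. The blind forecast that the transition state would be central does not hold: judged by how far the bond changes have come, the transition state is early.

How high is that saddle point? Computed energies give a barrier of 22.3 kcal/mol in electronic energy above the complex of the two partners at ωB97M-V/def2-TZVP//B3LYP-D3(BJ)/def2-SVP in the gas phase. Beside it stands a barrier of 21.6 kcal/mol in electronic energy above the complex of the two partners at B3LYP-D3(BJ)/def2-SVP in the gas phase. The blind forecast of 18.0 kcal/mol for the barrier in electronic energy above the complex of the two partners at B3LYP-D3(BJ)/def2-SVP in the gas phase lies 3.6 kcal/mol under the calculated value.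

Do the three bonds change together or one after the other? The blind forecast that the path would run in one stage holds: along the path the bonds change in one stage. Bond by bond, C3-S8 is half changed at 42% of the stretch of the path in which the bonds change, C6-H7 is half changed at 44% of that stretch, and O7-H7 is half changed at 45% of that stretch. At the transition state, C6-H7 and O7-H7 are about equally far along. At the transition state, C3-S8 is further along than O7-H7. On the hydrogen H7, the blind forecast that O7-H7 would change before C6-H7 along the path stays open: the calculation does not settle it.

Return to C6-H7, C3-S8 and O7-H7: 76% into the stretch of the path in which the bonds change, the electronic energy at B3LYP-D3(BJ)/def2-SVP in the gas phase stands at 2.8 kcal/mol above the complex of the two partners; C6-H7 is 1.11 Å long (bond order 0.81), C3-S8 is 2.00 Å long (0.76), O7-H7 is 1.74 Å long (0.09). At 76% of that stretch the path is not yet at its end: the energy there lies 15.3 kcal/mol above the minimum at the product end of the path. The calculation gives a -12.5 kcal/mol reaction energy in electronic energy between the minima at the two ends of the path at B3LYP-D3(BJ)/def2-SVP in the gas phase. A basis as small as def2-SVP describes oxidised sulfur poorly. With the geometries unchanged, a better level, ωB97M-V/def2-TZVP, gives this step a reaction energy of -22.1 kcal/mol.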